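`C[NH:7][CH:9](N)[N:8](C)[N:4]=O`

A: Look at C9 in the reactant. Three nitrogens sit on it: an amino group, N7 with its methyl group, and N8, which carries a methyl group and also N4 of the nitroso group. The step as drawn is `C[NH:7][CH:9](N)[N:8](C)[N:4]=O>>C/[N:8]=[CH:9]/N.C[NH:7][N:4]=O`.

B: So what has to change in the bonds?

A: N7-N4 forms, while C9-N7 and N8-N4 break, and C9-N8 rises to a double bond. The nitroso group ends up on N7, and the reactant has split into two molecules.

B: What does the saddle point look like?

A: At the saddle point the reacting atoms N7, C9, N8 and N4 form a ring of four atoms. That saddle point and the minima on both sides were optimised at B3LYP-D3(BJ)/def2-SVP, and each other level here is a single point on those geometries.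

B: Then two questions are open. How high is the barrier at the level of the geometry, and how far does the number differ at each other level?

A: What follows is electronic energy at B3LYP-D3(BJ)/def2-SVP in the gas phase wherever nothing else is named, with each barrier counted from the minimum at the reactant end of the path. For this step the calculation gives a barrier in electronic energy above the minimum at the reactant end of the path at B3LYP-D3(BJ)/def2-SVP in the gas phase that comes to 46.5 kcal/mol. Beside it stands a reaction energy of 0.0 kcal/mol in electronic energy between the minima at the two ends of the path at B3LYP-D3(BJ)/def2-SVP in the gas phase.

B: Keep the basis set and change the level: what about B3LYP/def2-SVP?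

A: On those geometries we get a barrier in electronic energy above the minimum at the reactant end of the path at B3LYP/def2-SVP//B3LYP-D3(BJ)/def2-SVP in the gas phase that comes to 47.8 kcal/mol. For the two ends, the calculation has a reaction energy of -1.5 kcal/mol in electronic energy between the minima at the two ends of the path at B3LYP/def2-SVP//B3LYP-D3(BJ)/def2-SVP in the gas phase. Against the geometry's own level, going from B3LYP-D3(BJ)/def2-SVP to B3LYP/def2-SVP//B3LYP-D3(BJ)/def2-SVP, in electronic energy in the gas phase, raises the barrier, counted from the minimum at the reactant end of the path, by 1.3 kcal/mol.

B: Now another functional and another basis set together: what comes out at ωB97M-V/def2-TZVP?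

A: Here the saddle point stands at a barrier in electronic energy above the minimum at the reactant end of the path at ωB97M-V/def2-TZVP//B3LYP-D3(BJ)/def2-SVP in the gas phase that comes to 55.0 kcal/mol. The two ends come out with a reaction energy of 1.1 kcal/mol in electronic energy between the minima at the two ends of the path at ωB97M-V/def2-TZVP//B3LYP-D3(BJ)/def2-SVP in the gas phase. Finally, going from B3LYP-D3(BJ)/def2-SVP to ωB97M-V/def2-TZVP//B3LYP-D3(BJ)/def2-SVP, in electronic energy in the gas phase, raises the barrier, counted from the minimum at the reactant end of the path, by 8.5 kcal/mol.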